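Bonds to make in `C=C[C:1]#[N+:2][O-:6].C/[CH:9]=[N:3]/C>>C=C[C:1]1=[N:2][O:6][C@H:9](C)[N:3]1C`: C1-N3 and O6-C9, two new ones, and none breaks outright. The step drawn here, read from left to right, is a 1,3-dipolar cycloaddition of a nitrile oxide to an imine. In `C=C[C:1]#[N+:2][O-:6]`, C1 carries a vinyl group and is triple-bonded to N2; N2 has the formal plus charge, and O6, bonded to N2, has the formal minus charge. In `C/[CH:9]=[N:3]/C`, C9 carries a methyl group and one hydrogen and is double-bonded to N3, which carries the other methyl group. C1-N2 drops to a double bond and N3-C9 drops to a single bond. The product `C=C[C:1]1=[N:2][O:6][C@H:9](C)[N:3]1C` has a new five-membered ring of C1, N2, O6, C9 and N3, no formal charges, and a stereocentre at C9, which now bears O6, N3, a methyl group and hydrogen. Electronic energies in the gas phase, barriers from the separated molecules; both levels on geometries from B3LYP-D3(BJ)/def2-SVP. 11.1 kcal/mol at M06-2X/def2-TZVP, 9.1 kcal/mol at ωB97M-V/def2-TZVP: this step's barrier moves by -2.0 kcal/mol between the two. The 72 steps of its class computed alike show -2.6 kcal/mol in the median for that change, eight of ten between -3.3 kcal/mol and -1.7 kcal/mol: this step lies inside that span. For a next step of this class computed alike: add the class's median to the barrier at M06-2X/def2-TZVP and allow for 0.9 kcal/mol: in eight of ten or more of these steps the sum lay that near the barrier at ωB97M-V/def2-TZVP. Taken as it is, this step's barrier at M06-2X/def2-TZVP misses the one at ωB97M-V/def2-TZVP by 2.0 kcal/mol; the class's median added gives a sum of 8.5 kcal/mol, 0.6 kcal/mol away: within the allowance. This step belongs to the 72 steps counted.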